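I look at the step as drawn: `COc1ccc(-c2cc[n:7]cc2)cc1.[CH2:2]1[O:9][O:5]1>>COc1ccc(-c2cc[n+:7]([O-:9])cc2)cc1.[CH2:2]=[O:5]`. The forecaster thought at once that N7 would attack O9.

The step drawn here, read from left to right, is an oxidation of a pyridine at nitrogen to its N-oxide by a dioxirane.

Partner A is `COc1ccc(-c2cc[n:7]cc2)cc1`, which bears N7, and partner B is `[CH2:2]1[O:9][O:5]1`, which bears C2, O5 and O9.

I read the drawing before anything else. Partner A has a six-membered ring with one nitrogen. A benzene ring hangs on the carbon opposite that nitrogen. The benzene ring carries a methoxy group on the carbon opposite the link. Partner B is a three-membered ring of one carbon and two oxygens. Now I list the changes. N7-O9 forms. O9-O5 breaks. O9-C2 breaks. O5-C2 rises to a double bond. O9 stays on N7 in `COc1ccc(-c2cc[n+]([O-])cc2)cc1`. C2 and O5 leave as `C=O`.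

Now I follow the forecaster's reasoning through. The forecaster reasoned that the electron pair of N7 would push into the antibonding orbital of O9-O5. It argued that the weak peroxide bond would make O9 easy to transfer. The forecaster thought the methoxy group should feed electron density through the link into the pyridine ring. It judged that the twist between the rings would damp this effect. The forecaster argued that a pyridine nitrogen would be a weaker donor than a trialkylamine. It mistakenly thought the unsubstituted oxidant would be the most reactive of its class, though dioxiranes with strongly electron-withdrawing groups are more reactive. The forecaster reasoned that trading a peroxide for a carbonyl double bond would make the step strongly exothermic. It expected such a step to leave N7-O9 long at the saddle point. It expected O9-O5 to be stretched only moderately past its resting length. The forecaster concluded with one figure for the barrier and one length for each of these two bonds. It concluded that the transition state would be central.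

I leave the forecast now and go to the calculation, energies before geometry. Unless something else is named, an energy here is an electronic energy at ωB97M-V/def2-TZVP on geometries from B3LYP-D3(BJ)/def2-SVP in the gas phase and a barrier is counted from the complex of the two partners.

What does the shape cost? The electronic distortion energy of partner A at B3LYP-D3(BJ)/def2-SVP in the gas phase, 1.6 kcal/mol, is smaller than that of partner B, 32.2 kcal/mol. Against those costs stands an electronic interaction energy of -25.0 kcal/mol between the two distorted partners at the transition state at B3LYP-D3(BJ)/def2-SVP in the gas phase. The 1.6 kcal/mol of electronic energy to distort partner A, the 32.2 kcal/mol of electronic energy to distort partner B and the electronic interaction energy of -25.0 kcal/mol between them add up to the barrier of 8.8 kcal/mol in electronic energy above the separated molecules at B3LYP-D3(BJ)/def2-SVP in the gas phase.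

I commit to the other zero now. How high is the climb from the complex? The calculation gives a 24.4 kcal/mol barrier in electronic energy above the complex of the two partners at ωB97M-V/def2-TZVP//B3LYP-D3(BJ)/def2-SVP in the gas phase. The blind forecast of 12.0 kcal/mol for the barrier in electronic energy above the complex of the two partners at ωB97M-V/def2-TZVP//B3LYP-D3(BJ)/def2-SVP in the gas phase came out 12.4 kcal/mol too low.

I note the far end of the path as well. Next comes a reaction energy that comes to -30.0 kcal/mol in electronic energy between the minima at the two ends of the path at ωB97M-V/def2-TZVP//B3LYP-D3(BJ)/def2-SVP in the gas phase.

Now the geometry, one bond at a time. I begin with the bond that forms. The drawn product holds N7-O9 measuring 1.28 Å at the product end of the path, and the saddle point has N7-O9 measuring 1.78 Å at the transition state. The forecast of 2.02 Å for N7-O9 came out 0.24 Å too long.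

Now the peroxide bond. The path opens with O9-O5 measuring 1.49 Å at the reactant end of the path, and the saddle point has O9-O5 measuring 1.94 Å at the transition state. The forecast of 1.85 Å for O9-O5 came out 0.09 Å too short, which counts as a hit.

One ring bond remains on my list. The calculation has O9-C2 measuring 1.38 Å at the reactant end of the path, and the saddle point shows O9-C2 measuring 1.45 Å at the transition state.

What moves as the molecules cross the saddle point? The structure there has a single imaginary frequency of 434i cm-1. N7-O9 makes up 49% of the stretching of the three forming and breaking bonds in the imaginary mode. O9-O5 makes up 40% of the stretching of the three forming and breaking bonds in the imaginary mode. O9-C2 makes up 10% of the stretching of the three forming and breaking bonds in the imaginary mode.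

I want a second measure for each bond. Bond orders are Wiberg bond orders in the IAO basis and charges are IAO charges, at B3LYP-D3(BJ)/def2-SVP.

Where has the charge gone at the saddle point? Partner A has given up 0.48 e of charge at the transition state, and partner B has taken up 0.48 e of charge at the transition state.

How far has each bond come? N7-O9 has made 40% of its change in bond order at the transition state. O9-O5 has made 55% of its change in bond order. O9-C2 has made 13% of its change in bond order. The three bonds give a synchronicity of 0.68 at the transition state. On average the three forming and breaking bonds stand at 36% of their change in bond order at the transition state. The blind forecast that the transition state would be central does not hold: the saddle point is early.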